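What happens in this step: `C[C:9](=[O:1])/[CH:7]=[C:5](/c1cccc(F)c1)[CH3:3]>>C/[C:9]([OH:1])=[CH:7]/[C:5](c1cccc(F)c1)=[CH2:3]`?

Start with the bonds that have to be made and broken: H3-O1 forms and H3-C3 breaks.

The step drawn here, read from left to right, is a [1,5] sigmatropic shift of hydrogen from a methyl group, cis to the carbonyl group, to the oxygen of an enone or enal, giving a dienol.

The molecule on the left is an enone and carries no formal charge. Its carbonyl carbon C9 is double-bonded to O1 and also bears a methyl group and C7. C7 has one hydrogen and is double-bonded to C5. C5 bears a phenyl ring with a fluorine meta to the point of attachment, and it also bears the methyl carbon C3, which has H3 and two further hydrogens. Read along the drawing, O1, C9, C7, C5 and C3 make an unbranched chain of five atoms, with H3 on the C3 end.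

The molecule on the right is a dienol, an isomer of the enone, and it is neutral as well. H3 passes from C3 to O1, the far end of that chain, and O1 becomes a hydroxyl oxygen on C9. C9-O1 drops to a single bond, and C7-C9 rises to a double bond. C5-C7 drops to a single bond, and C3-C5 rises to a double bond. C3 is now a methylene end with two hydrogens.

Both levels are run on one set of geometries, from B3LYP-D3(BJ)/def2-SVP; all energies are electronic energies in the gas phase; by reaction energy is meant the difference between the reactant and the product, each at its lowest located minimum.

From M06-2X/def2-TZVP to ωB97M-V/def2-TZVP this step's reaction energy goes from 7.3 kcal/mol to 9.1 kcal/mol; the shift is +1.8 kcal/mol.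

In this class, with 225 steps counted, the shift has its median at +1.8 kcal/mol; +1.5 kcal/mol to +2.3 kcal/mol holds eight of ten; among those counted, this step lies inside that span.

On a further step of the class, its reaction energy at M06-2X/def2-TZVP plus 1.8 kcal/mol stands for the one at ωB97M-V/def2-TZVP; 0.5 kcal/mol is the margin, as far as that span reaches from the median; that margin is on the change of level alone.

Worked on this step, 7.3 kcal/mol plus 1.8 kcal/mol makes 9.1 kcal/mol: the value at ωB97M-V/def2-TZVP, to the tenth; taken over unchanged, the value at M06-2X/def2-TZVP would lie 1.8 kcal/mol from the one at ωB97M-V/def2-TZVP.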